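Notes to self, one step to keep: `C[c:3]1[n:7][n:5][cH:11][n:1][n:2]1.CO[C:4]#[CH:8]>>CO[C:4]1=[CH:8][C@:3]2(C)[N:7]=[N:5][C@H:11]1[N:1]=[N:2]2`.

The first thought on seeing these structures: the ring should act as the electron-poor four-atom component, and the alkyne should act as the electron-rich two-atom partner. As drawn, from left to right, this step is a Diels-Alder reaction of an azine with an alkyne. Partner A is `C[c:3]1[n:7][n:5][cH:11][n:1][n:2]1`, which bears N1, N2, C3, N5, N7 and C11, and partner B is `[CH:8]#[C:4]OC`, which bears C4 and C8.

What the drawing gives for free. Partner A is a six-membered ring of four nitrogens and two carbons. C3 bears the methyl group and C11 bears a hydrogen. In partner B, C4 bears the methoxy group and C8 bears a hydrogen. Two bonds form, C3-C8 and C11-C4, so C3 and C11 become the bridgeheads of a bicyclic product. In the drawn product, C3-N2, C3-N7, N1-C11 and N5-C11 are single bonds, N2-N1 and N7-N5 are double bonds, and C8-C4 is a double bond.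

Now the reasoning from the structures alone. The forecaster reasoned that the methoxy group on C4 would push electron density toward C8. It concluded that C8 would be the nucleophilic end of the alkyne and that C4 would be the end to come in later. The forecaster judged C11 to be the more electrophilic ring carbon and C3 to be deactivated and shielded by its methyl group. The natural pairing would then join C8 to C11, and the drawn pairing of C8 with C3 should be the less favoured one. The forecaster reasoned that a strongly donating alkyne and a strongly accepting ring should keep the intrinsic barrier in check. The mismatched pairing and the methyl group at the attacked carbon should push the barrier up somewhat. The forecaster expected C8 to keep the lead anyway. C3-C8 should be clearly the shorter of the two forming distances, and C11-C4 should be quite long. It concluded that the transition state would be central overall, since the leading bond should sit roughly midway along the path.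

How long are the forming bonds at the saddle point? The optimised structure has a C3-C8 distance of 2.22 Å at the transition state. The forecast of 2.15 Å for C3-C8 proved 0.07 Å too short, which counts as a hit. The other forming bond comes out as a C11-C4 distance of 2.18 Å. The forecast of 2.75 Å for C11-C4 proved 0.57 Å too long. For scale, the path ends with a C3-C8 distance of 1.50 Å at the product end of the path and a C11-C4 distance of 1.49 Å.

Next question: how far have the bonds come at the saddle point? The charges are IAO charges and the bond orders are of Wiberg's kind, in the IAO basis, at B3LYP-D3(BJ)/def2-SVP. The forming pair shows C3-C8 with a bond order of 0.29 at the transition state and C11-C4 with a bond order of 0.29. Around C3 the ring has C3-N2 with a bond order of 1.24 and C3-N7 with a bond order of 1.24. Around C11 it has N1-C11 with a bond order of 1.27 and N5-C11 with a bond order of 1.27. Between the nitrogens stand N2-N1 with a bond order of 1.58 and N7-N5 with a bond order of 1.58. The alkyne carbons have C8-C4 with a bond order of 2.38. At the transition state, C11-C4 and C3-C8 are about equally far along. On average the two forming bonds stand at 29% of their change in bond order at the transition state. The blind forecast that the transition state would be central does not hold: the saddle point is early. The path runs in one stage.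

The frontier orbitals come next, with the HOMO of partner B at -6.6 eV at B3LYP-D3(BJ)/def2-SVP facing the LUMO of partner A at -3.0 eV at B3LYP-D3(BJ)/def2-SVP. The gap from the HOMO of partner A to the LUMO of partner B at B3LYP-D3(BJ)/def2-SVP, 7.8 eV, is larger than the gap from the HOMO of partner B to the LUMO of partner A at B3LYP-D3(BJ)/def2-SVP, 3.6 eV. Partner B has given up 0.06 e of charge at the transition state, and partner A has taken up 0.06 e of charge at the transition state.

On to energies. Unless the sentence names something else, read every energy as electronic energy at ωB97M-V/def2-TZVP on geometries from B3LYP-D3(BJ)/def2-SVP in the gas phase and every barrier as measured from the complex of the two partners. What does each partner pay to reach the saddle point? The electronic distortion energy of partner B at B3LYP-D3(BJ)/def2-SVP in the gas phase, 10.9 kcal/mol, is smaller than that of partner A, 17.0 kcal/mol. And what comes back from the contact between them? The calculation has an electronic interaction energy of -14.8 kcal/mol between the two distorted partners at the transition state at B3LYP-D3(BJ)/def2-SVP in the gas phase. For the step as a whole, the path closes with a reaction energy of -43.4 kcal/mol in electronic energy between the minima at the two ends of the path at ωB97M-V/def2-TZVP//B3LYP-D3(BJ)/def2-SVP in the gas phase.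

How high is the climb? The barrier comes in two forms here. One is a barrier of 13.0 kcal/mol in electronic energy above the separated molecules at B3LYP-D3(BJ)/def2-SVP in the gas phase. The other is a barrier of 22.0 kcal/mol in electronic energy above the complex of the two partners at ωB97M-V/def2-TZVP//B3LYP-D3(BJ)/def2-SVP in the gas phase. The blind forecast of 18.0 kcal/mol for the barrier in electronic energy above the complex of the two partners at ωB97M-V/def2-TZVP//B3LYP-D3(BJ)/def2-SVP in the gas phase proved 4.0 kcal/mol too low.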